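Notes to self on the step `C[C:4]#[N+:9][O-:6].O=C[C:2](Cl)=[CH2:1]>>C[C:4]1=[N:9][O:6][C@@:2](Cl)(C=O)[CH2:1]1`. Start with what is drawn. In `C[C:4]#[N+:9][O-:6]` the carbon C4 carries a methyl group and is triply bonded to N9, which bears the formal positive charge; O6 sits at the end of the chain with the formal negative charge. In `O=C[C:2](Cl)=[CH2:1]` the alkene runs between C1 and C2. C1 is a plain methylene end. C2 carries both the chlorine and the aldehyde group.

Two new bonds are needed to reach `C[C:4]1=[N:9][O:6][C@@:2](Cl)(C=O)[CH2:1]1`: C4-C1 forms and O6-C2 forms. Along the way C4-N9 drops to a double bond and C1-C2 drops to a single bond. The oxygen therefore ends up on the carbon that already holds chlorine and the aldehyde group, and that carbon becomes a stereocentre with four different neighbours. At the saddle point the reacting atoms form a ring of five atoms, and the calculation labels the aldehyde carbonyl s-cis to the reacting C1-C2 double bond.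

The saddle point and the minima on both sides were optimised at B3LYP-D3(BJ)/def2-SVP; every other level here is a single point on those structures. What do I want to know? How high is the barrier at the geometry's own level? What do the other two levels give for it? How exoergic is the ring closure at each of the three?

Convention before any energy: what follows is electronic energy at B3LYP-D3(BJ)/def2-SVP in the gas phase wherever nothing else is named, with each barrier counted from the separated molecules.

Barriers: the barrier in electronic energy above the separated molecules in the gas phase, always with the saddle point and the minima on both sides as optimised at B3LYP-D3(BJ)/def2-SVP, comes to 5.0 kcal/mol at B3LYP-D3(BJ)/def2-SVP, 11.2 kcal/mol at B3LYP/def2-SVP and 10.4 kcal/mol at ωB97M-V/def2-TZVP.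

Reaction energies get their own paragraph. At the geometry's own level the ring closure comes with a -43.3 kcal/mol reaction energy in electronic energy between the separate, relaxed molecules of the two sides at B3LYP-D3(BJ)/def2-SVP in the gas phase. The second level yields a -37.6 kcal/mol reaction energy in electronic energy between the separate, relaxed molecules of the two sides at B3LYP/def2-SVP//B3LYP-D3(BJ)/def2-SVP in the gas phase. The third level returns a -50.5 kcal/mol reaction energy in electronic energy between the separate, relaxed molecules of the two sides at ωB97M-V/def2-TZVP//B3LYP-D3(BJ)/def2-SVP in the gas phase.

Now the shifts against the geometry's own level, same order of levels. For the barrier, going from B3LYP-D3(BJ)/def2-SVP to B3LYP/def2-SVP//B3LYP-D3(BJ)/def2-SVP, in electronic energy in the gas phase, raises the barrier, counted from the separated molecules, by 6.3 kcal/mol. Likewise, going from B3LYP-D3(BJ)/def2-SVP to ωB97M-V/def2-TZVP//B3LYP-D3(BJ)/def2-SVP, in electronic energy in the gas phase, raises the barrier, counted from the separated molecules, by 5.4 kcal/mol.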